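`C[Si](C)(C)[N:1]=[N+:4]=[N-:3].N#C[CH:7]=[CH2:8]`

Two bonds have to be made, N1-C8 and N3-C7, and nothing in the drawn structures has to be broken outright. That is the claim to check against the structures. The azide is `C[Si](C)(C)[N:1]=[N+:4]=[N-:3]`: N1 carries the trimethylsilyl group, N4 sits in the middle with a formal positive charge, and N3 is the terminal nitrogen with a formal negative charge. The alkene is `N#C[CH:7]=[CH2:8]`: C7 bears the cyano group and C8 is the methylene end. The product is `C[Si](C)(C)[N:1]1[N:4]=[N:3][C@@H:7](C#N)[CH2:8]1`, a ring of five atoms in which N1 is joined to C8 and N3 to C7. The silyl group thus ends up next to the methylene carbon, and the cyano group next to the nitrogen-nitrogen double bond.

What else is touched? C8-C7 drops to a single bond, and N1-N4 drops to a single bond as well. At the saddle point the reacting atoms N1, N4, N3, C7 and C8 form a ring of five atoms.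

A sceptic wants four things before believing any picture of this step. Is there one stage or are there several? Where on the path does the transition state lie? How far have the two new bonds come there? And how high is the barrier?

To speak of how far a bond has come, a yardstick has to be named: bond orders are Wiberg bond orders in the IAO basis. On the shape of the path, the path runs in one stage. No intermediate therefore needs a structure of its own, and the path can be walked from one end to the other.

Energies need a convention too, and it is this: the level is B3LYP-D3(BJ)/def2-SVP in the gas phase and the energies are given in electronic energy, unless something else is named; a barrier is counted from the complex of the two partners.

Now to the top of the path. What has to be known there is the distance between N1 and C8, the distance between N3 and C7, and what bond order each contact has. In the optimised path, at 50% of the stretch of the path in which the bonds change the electronic energy at B3LYP-D3(BJ)/def2-SVP in the gas phase is 22.7 kcal/mol above the complex of the two partners, with N1-C8 at 1.98 Å (bond order 0.46), N3-C7 at 2.22 Å (0.34). As for the place of the saddle point, the transition state comes at 50% of the stretch of the path in which the bonds change, and judged by how far the bond changes have come, the transition state is central.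

Where does each new bond reach the midpoint of its own change? For the bond at the methylene end, N1-C8 is half changed at 52% of the stretch of the path in which the bonds change. For the bond at the carbon with the cyano group, N3-C7 is half changed at 61% of that stretch.

The height of the step is the next thing a doubter asks for, and he asks for it twice. The geometry's own level yields a 22.7 kcal/mol barrier in electronic energy above the complex of the two partners at B3LYP-D3(BJ)/def2-SVP in the gas phase. A single-point energy on the same geometries yields a 25.4 kcal/mol barrier in electronic energy above the complex of the two partners at ωB97M-V/def2-TZVP//B3LYP-D3(BJ)/def2-SVP in the gas phase.

What remains is the product end. The things to look at are again the two new contacts, now as ring bonds, and the energy against the starting complex. Close to the end of the path, at 99% of the stretch of the path in which the bonds change the electronic energy at B3LYP-D3(BJ)/def2-SVP in the gas phase is 3.8 kcal/mol below the complex of the two partners, with N1-C8 at 1.51 Å (bond order 0.95), N3-C7 at 1.64 Å (0.88).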